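In `C=[C:5]([O:8]C)[CH2:9][C:1](=C)N` the methylene carbon C9 links two carbons, C1 and C5, and each of them carries a terminal methylene group through a double bond. C1 bears in addition an amino group. C5 bears a methoxy group through the oxygen O8.

Which bonds have to change to reach `C=[C:5]=[CH2:9]` and `C=[C:1](N)[O:8]C`? The methoxy group moves across. C5-O8 breaks and C1-O8 forms. C9-C1 breaks, so the chain falls into two molecules. C9-C5 rises to a double bond, and C5 then holds two double bonds in the three-carbon fragment.

What shape does the saddle point take? The reacting atoms C1, O8, C5 and C9 form a ring of four atoms there. Its geometry, like the geometries of the minima on both sides, was optimised at B3LYP-D3(BJ)/def2-SVP in the gas phase; the other two levels are single points on these structures.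

How is the height of the step counted? By the convention of this text, barriers are counted from the minimum at the reactant end of the path; unless something else is named they are given in electronic energy, in the gas phase, at B3LYP-D3(BJ)/def2-SVP.

What does a change of level do to the number? Take the levels one after another. For the step at hand the calculation finds that, in electronic energy in the gas phase, the change from B3LYP-D3(BJ)/def2-SVP to M06-2X/def2-TZVP//B3LYP-D3(BJ)/def2-SVP raises the barrier, counted from the minimum at the reactant end of the path, by 3.1 kcal/mol.

And with the third level? In electronic energy in the gas phase, the change from B3LYP-D3(BJ)/def2-SVP to ωB97M-V/def2-TZVP//B3LYP-D3(BJ)/def2-SVP raises the barrier, counted from the minimum at the reactant end of the path, by 3.6 kcal/mol.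

How high, then, is the barrier itself at each level? For this four-membered saddle point, the barrier in electronic energy above the minimum at the reactant end of the path in the gas phase, always with the saddle point and the minima on both sides as optimised at B3LYP-D3(BJ)/def2-SVP, comes to 95.6 kcal/mol at B3LYP-D3(BJ)/def2-SVP, 98.7 kcal/mol at M06-2X/def2-TZVP and 99.2 kcal/mol at ωB97M-V/def2-TZVP.

What separates the two ends of the path? At the geometry's own level the two products lie at a reaction energy of 35.7 kcal/mol in electronic energy between the minima at the two ends of the path at B3LYP-D3(BJ)/def2-SVP in the gas phase. The second level yields a reaction energy of 35.4 kcal/mol in electronic energy between the minima at the two ends of the path at M06-2X/def2-TZVP//B3LYP-D3(BJ)/def2-SVP in the gas phase. With the third level comes a reaction energy of 35.8 kcal/mol in electronic energy between the minima at the two ends of the path at ωB97M-V/def2-TZVP//B3LYP-D3(BJ)/def2-SVP in the gas phase.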